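The bonds to make and break stand in the labels of `C[C:7](C)=[C:3]=O.C1[CH:5]=[CH:1]1>>C[C:7]1(C)[C:3](=O)[C@@H:5]2C[C@H:1]12`. As drawn, from left to right, this step is a [2+2] cycloaddition of a ketene with an alkene to a cyclobutanone. C7-C1 and C3-C5 are the two new bonds. C7-C3 drops to a single bond, and C5-C1 drops to a single bond. On the ketene side, which is dimethylketene, C7 is the carbon with the two methyl groups, and C3 is the central carbon, which carries the oxygen. Neither C7 nor C3 bears a hydrogen. The alkene is cyclopropene: C5 and C1 each carry one hydrogen, and a methylene carbon links them. In the product, a four-membered ring runs through C7, C3, C5 and C1, with the ketone at C3. The methylene carbon bridges C5 and C1, and a three-membered ring shares that edge with the four-membered one. As its zero a barrier has the separated molecules; all barriers rest on electronic energies from B3LYP-D3(BJ)/def2-SVP; a solvent model enters by single points alone, on the geometries optimised in the gas phase. For this step the calculation gives a barrier of 14.0 kcal/mol in the gas phase and of 11.5 kcal/mol in a conductor-like polarizable continuum model of acetonitrile: a change of -2.5 kcal/mol. In the class as counted, 72 steps, a median shift of -3.5 kcal/mol is found, and a span of -5.8 kcal/mol to -1.8 kcal/mol for eight of ten; this step, itself counted, lies within that span. With a further step of the class in view, the barrier in the gas phase less 3.5 kcal/mol serves as the estimate of the one in the conductor-like model of acetonitrile; the margin that goes with the estimate is 2.3 kcal/mol, the farthest that the span runs from its median; no error of a continuum model is in that margin, only the spread of the shift; at 2.3 kcal/mol the margin is over half of the median's 3.5 kcal/mol: the rule says which way the barrier shifts rather than how far. Carried out on this step, the rule gives 14.0 kcal/mol less 3.5 kcal/mol, that is 10.5 kcal/mol; in the conductor-like model of acetonitrile the calculation finds 11.5 kcal/mol; the gap, 1.0 kcal/mol, lies inside the margin; had nothing been taken off, 2.5 kcal/mol would lie between the two.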